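Read as drawn, `C/[CH:3]=[CH:7]/[CH:8]=[CH2:2].C1COC(C[CH:9]=[O:5])O1>>C[C@@H:3]1[CH:7]=[CH:8][CH2:2][C@H:9](CC2OCCO2)[O:5]1` places a methyl group on C3, one end of the diene, while the other end, C2, is a plain methylene. The aldehyde carbon C9 bears a hydrogen and a methylene group, and that methylene leads on to a five-membered cyclic acetal with two ring oxygens. The new bonds are C2-C9 and C3-O5. C9-O5 drops to a single bond, C2-C8 and C7-C3 drop to single bonds, and C8-C7 rises to a double bond. The product ring has six members, with the methyl group on C3 and the acetal-bearing chain on C9.

The step drawn here, read from left to right, is a hetero-Diels-Alder reaction of a diene with a heterodienophile.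

The forecaster reasoned that the aldehyde would be a poor partner without activation. It reasoned that the methyl group would be only a weak donor on the diene. The frontier orbital gap should then be large, and the barrier should stand above that of a carbon-carbon addition between activated partners. For the energy of the whole step, the forecaster reasoned that the new carbon-oxygen single bond would be strong. It expected the step to release energy, though less than an all-carbon counterpart should, since a carbonyl pi bond would be costly to give up.

The transition state considered here is the endo one, with the reacting atoms in a ring of six atoms. For what follows, unless something else is named, barriers are counted from the separated molecules and given in electronic energy, in the gas phase, at ωB97M-V/def2-TZVP//B3LYP-D3(BJ)/def2-SVP. The calculation finds a barrier of 22.1 kcal/mol at ωB97M-V/def2-TZVP//B3LYP-D3(BJ)/def2-SVP in the gas phase, in electronic energy, above the separated molecules. The blind forecast of 28.0 kcal/mol for the barrier in electronic energy above the separated molecules at ωB97M-V/def2-TZVP//B3LYP-D3(BJ)/def2-SVP in the gas phase turned out 5.9 kcal/mol too high.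

That figure is the bare electronic one, the first of several for this saddle point. The next kind of energy gives a barrier of 24.2 kcal/mol at ωB97M-V/def2-TZVP//B3LYP-D3(BJ)/def2-SVP in the gas phase, in electronic energy with zero-point energy, above the separated molecules. Enthalpy comes next, with a barrier of 23.3 kcal/mol at ωB97M-V/def2-TZVP//B3LYP-D3(BJ)/def2-SVP in the gas phase, in enthalpy, above the separated molecules. Free energy then enters with a barrier of 37.4 kcal/mol at ωB97M-V/def2-TZVP//B3LYP-D3(BJ)/def2-SVP in the gas phase, in free energy (harmonic, 1 atm), above the separated molecules.

The treatment of low modes after Grimme gives each vibration an entropy between that of a harmonic oscillator and that of a free rotor, closer to the rotor the softer the vibration, while zero-point energy and enthalpy stay harmonic. That treatment yields a barrier of 38.2 kcal/mol at ωB97M-V/def2-TZVP//B3LYP-D3(BJ)/def2-SVP in the gas phase, in free energy (low modes after Grimme, 1 atm), above the separated molecules. Changing the standard state gives a barrier of 35.5 kcal/mol at ωB97M-V/def2-TZVP//B3LYP-D3(BJ)/def2-SVP in the gas phase, in free energy (harmonic, 1 M), above the separated molecules and a barrier of 36.3 kcal/mol at ωB97M-V/def2-TZVP//B3LYP-D3(BJ)/def2-SVP in the gas phase, in free energy (low modes after Grimme, 1 M), above the separated molecules.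

From where is the climb counted? The complex of the two partners is the minimum at the reactant end of the path, and it serves as a second zero. From that minimum the climb is a barrier of 24.5 kcal/mol at ωB97M-V/def2-TZVP//B3LYP-D3(BJ)/def2-SVP in the gas phase, in electronic energy, above the complex of the two partners. Its free-energy counterpart is a barrier of 27.7 kcal/mol at ωB97M-V/def2-TZVP//B3LYP-D3(BJ)/def2-SVP in the gas phase, in free energy (low modes after Grimme, 1 M), above the complex of the two partners.

What remains is where the step leads. The step delivers a reaction energy of -29.9 kcal/mol at ωB97M-V/def2-TZVP//B3LYP-D3(BJ)/def2-SVP in the gas phase, in electronic energy, between the separate, relaxed molecules of the two sides. For the step as a whole, the blind forecast of -22.0 kcal/mol for the reaction energy in electronic energy between the separate, relaxed molecules of the two sides at ωB97M-V/def2-TZVP//B3LYP-D3(BJ)/def2-SVP in the gas phase turned out 7.9 kcal/mol too high. The path ends with a reaction energy of -23.3 kcal/mol at ωB97M-V/def2-TZVP//B3LYP-D3(BJ)/def2-SVP in the gas phase, in electronic energy, between the minima at the two ends of the path. Its companion is a reaction energy of -21.3 kcal/mol at B3LYP-D3(BJ)/def2-SVP in the gas phase, in electronic energy, between the minima at the two ends of the path.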